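Good morning; here is today's reaction, and your eyes go straight to the groups on its reacting atoms: `NC(=O)[C:5](/[CH:9]=[CH:6]/CCCC[CH:7]=[CH2:4])=[CH2:8]>>NC(=O)[C:5]1=[CH:9][C@@H:6]2CCCC[C@H:7]2[CH2:4][CH2:8]1`. What sits on C5? A primary amide group, joined through its carbonyl carbon, and C5 carries no hydrogen. Next to C5 stands C8, a bare methylene end, doubly bonded to C5 as drawn. On the other side of C5 stands C9, which bears one hydrogen and is doubly bonded to C6. What sits on C6? One hydrogen and a chain of four methylene groups. Walk along that chain and you reach C7, which bears one hydrogen and is doubly bonded to C4, another bare methylene end. One open-chain molecule therefore holds all six reacting atoms, and apart from the chain the amide group is the one substituent they carry.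

The step drawn here, read from left to right, is an intramolecular Diels-Alder reaction.

Which atoms play which part inside the one molecule? The diene is the run C8, C5, C9, C6, with the amide group on C5, one of its inner atoms. The dienophile is the pair C7 and C4, and its one substituent is the chain that leads back to C6.

What has to change? Two bonds form, C6-C7 and C8-C4, and you will find neither of them in the reactant. C9-C5 rises to a double bond. C6-C9 drops to a single bond, C5-C8 drops to a single bond, and C7-C4 drops to a single bond. No bond breaks.

What do you have on the right-hand side? The new bond C6-C7 joins the two ends of the chain, so a six-membered ring closes through the four methylene groups. Another six-membered ring closes through C5, C9, C6, C7, C4 and C8. The two rings share C6-C7. C8 and C4 are now ring methylene groups, the amide group still stands on C5, and C5-C9 is the one carbon-carbon double bond of the product. C6 and C7, each with one hydrogen, are stereocentres as drawn.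

At B3LYP-D3(BJ)/def2-SVP in the gas phase: electronic energies, counted from the minimum at the reactant end of the path; a bond's progress is the share made of its change in Wiberg bond order between the path's two ends. 15.0 kcal/mol is the barrier, -46.2 kcal/mol the reaction energy. The saddle point has C6-C7 at 2.41 Å (bond order 0.26) and C8-C4 at 2.21 Å (bond order 0.36). There the two forming bonds have come 31% of their way on the mean; in its class, 166 steps computed alike, the median is 35% and eight of ten lie between 33% and 38%: this step lies under the lower end of that span. Halved at the median of their reaction energies, -36.3 kcal/mol, these steps show a median of 34% at the saddle points of the more downhill half and of 37% in the other half: in this class the bonds have come less far at the saddle points of the more downhill steps; this step is of the more downhill half. Three classes computed alike, in the order of their median reaction energies, each with that median and with the median of how far the bonds have come at its saddle points: this step's class, 166 steps: -36.3 kcal/mol, 35%; a [2+2] cycloaddition of two ketenes to a cyclobutane-1,3-dione, 68 steps: -27.8 kcal/mol, 39%; a retro-hetero-Diels-Alder loss of carbon dioxide from a 3,6-dihydro-2-pyranone to a diene, 409 steps: -0.4 kcal/mol, 53%. In this step's class the bonds have come within 3 points of the class's median in eight of ten or more of the steps: so much to allow for on a next step of the class; less far the more downhill that next step is.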